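Seeing the structures, the forecaster pictured a bridging lactone across a cyclohexene ring. The step as drawn is `O=[C:6]1[C@@H:2]2C[C@@H](Cc3ccccc3)[C@@H:1]([CH:3]=[CH:7]2)[O:9]1>>O=[C:6]=[O:9].c1ccc(C[C@@H]2C[CH:2]=[CH:7][CH:3]=[CH:1]2)cc1`. The step drawn here, read from left to right, is a retro-Diels-Alder loss of carbon dioxide from the bicyclic adduct of a 2-pyrone and an alkene.

Three bridges of two atoms each join C1 and C2 in the reactant. One is the lactone link through O9 and C6, one is the alkene link through C3 and C7, and one is a saturated link of a methylene and a ring carbon. That ring carbon stands next to C1 and carries the benzyl group. C2-C6 and C1-O9 are the two bonds that break. Carbon dioxide leaves with C6 and O9 in it. In the ring that stays behind, C2-C7 rises to a double bond, C3-C1 rises to a double bond and C7-C3 drops to a single bond, while in the departing fragment O9-C6 rises to a double bond.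

The forecaster reasoned that the bicyclic bridge would lower the barrier somewhat against an open-chain analogue. It thought that the need to break a carbon-carbon sigma bond would keep the barrier from coming down further. The forecaster judged that the two breaking bonds would be unequal. The carbon-oxygen bond was thought to run ahead because of its polarity and the carbonyl developing on the departing fragment. The forecaster reasoned that the carbon-carbon bond would be less polarized. It would stretch further in absolute terms and would be relatively less broken. The forecaster concluded that a step close to thermoneutral should pass through a central transition state. Both bonds were thought to be partly broken at that point, with the diene partly formed.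

Now for the calculation, and to begin with the energies. Throughout what comes next, energies are given in electronic energy at ωB97M-V/def2-TZVP//B3LYP-D3(BJ)/def2-SVP in the gas phase and a barrier is counted from the reactant at its lowest located minimum, unless something else is named. For the step as a whole the calculation gives a reaction energy of -1.2 kcal/mol at ωB97M-V/def2-TZVP//B3LYP-D3(BJ)/def2-SVP in the gas phase, in electronic energy, between the separate, relaxed molecules of the two sides. The path between the two sides crosses a saddle point with a single imaginary frequency of 486i cm-1.

How high is that saddle point? Two continuum media offer a preliminary view of the climb. Going from the gas phase to a conductor-like polarizable continuum model of toluene at B3LYP-D3(BJ)/def2-SVP, in electronic energy, lowers the barrier, counted from the reactant at its lowest located minimum, by 1.5 kcal/mol. Likewise, going from the gas phase to a conductor-like polarizable continuum model of acetonitrile at B3LYP-D3(BJ)/def2-SVP, in electronic energy, lowers the barrier, counted from the reactant at its lowest located minimum, by 2.9 kcal/mol. Level after level on the same structures (the saddle point and the minima on both sides, from B3LYP-D3(BJ)/def2-SVP), the barrier in electronic energy above the reactant at its lowest located minimum in the gas phase reads 32.6 kcal/mol at B3LYP-D3(BJ)/def2-SVP, 32.9 kcal/mol at B3LYP/6-31G(d), 30.2 kcal/mol at B3LYP-D3(BJ)/def2-TZVP, 37.7 kcal/mol at ωB97X-D/def2-TZVP and 40.0 kcal/mol at ωB97M-V/def2-TZVP. The blind forecast of 31.0 kcal/mol for the barrier in electronic energy above the reactant at its lowest located minimum at ωB97M-V/def2-TZVP//B3LYP-D3(BJ)/def2-SVP in the gas phase proved 9.0 kcal/mol too low.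

What does the reacting framework look like at the saddle point? The lactone bridge starts from C2-C6 measuring 1.53 Å at the reactant end of the path and C1-O9 measuring 1.45 Å. The optimised transition state has C2-C6 measuring 1.77 Å at the transition state. The forecast of 2.30 Å for C2-C6 proved 0.53 Å too long. On the oxygen side of the bridge, the same structure has C1-O9 measuring 2.22 Å. The forecast of 2.08 Å for C1-O9 proved 0.14 Å too short, which counts as a hit.

How far has each bond travelled at that point? The charges are IAO charges and the bond orders are of Wiberg's kind, in the IAO basis, at B3LYP-D3(BJ)/def2-SVP. The two breaking bonds stand at a bond order of 0.61 for C2-C6 at the transition state and a bond order of 0.26 for C1-O9. Of the ring bonds, the structure has a bond order of 1.26 for C2-C7, a bond order of 1.44 for C3-C1 and a bond order of 1.44 for C7-C3. The departing fragment has a bond order of 1.51 for O9-C6. Its two bridge atoms appear in the calculation as O9 with a charge of -0.34 e at the reactant end of the path and O9 with a charge of -0.45 e at the transition state, and as C6 with a charge of 0.51 e at the reactant end of the path and C6 with a charge of 0.52 e at the transition state.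

Within the imaginary mode, C2-C6 makes up 63% of the stretching of the two breaking bonds in the imaginary mode, and C1-O9 makes up 37% of the stretching of the two breaking bonds in the imaginary mode. In what sequence do the two bonds give way? Along the path the bonds change in one stage, and along the path C2-C6 lags behind C1-O9. In terms of bond order, C2-C6 has covered 35% of the way to its product bond order at the transition state, and C1-O9 has covered 71% of the way to its product bond order. On average the two breaking bonds stand at 53% of their change in bond order. The blind forecast that the transition state would be central holds: this is a central transition state.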